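`CC(C)O[C@@H:2]1[C:7](C)=[CH:6][S:9]1>>CC(C)O/[CH:2]=[C:7](\C)[CH:6]=[S:9]`

`CC(C)[C@@H:2]1[C:7](C)=[CH:6][S:9]1>>CC(C)/[CH:2]=[C:7](\C)[CH:6]=[S:9]`

The pair shown is made of two reactions of a single class: from left to right as drawn, a four-electron ring opening of a 2H-thiete each time.

The single change between the two structures is the group on C2: the isopropoxy member bears an isopropoxy group there, joined through its oxygen atom, and the isopropyl member an isopropyl group, joined through a carbon atom. The left-hand side of each member is a four-membered ring containing one sulfur atom; the right-hand side is an open chain. For both members the same bonds change. S9-C2 breaks and is absent from the right-hand side. S9-C6, a single bond on the left-hand side, rises to a double bond. C7-C2 also rises to a double bond, and C6-C7 drops to a single bond. The changed group sits directly on C2 on both sides, and C2 is an atom whose bonds change.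

Two reaction energies within 1.0 kcal/mol of each other are too close to call; otherwise the more negative one is named as the lower; reactants and products keep the structures optimised at B3LYP-D3(BJ)/def2-SVP, where their harmonic frequencies are computed as well; only the kind of energy changes; level and medium stay B3LYP-D3(BJ)/def2-SVP and the gas phase; right-hand side less left-hand side, taken between the reactant and the product, each at its lowest located minimum: that is either member's reaction energy; the zero-point-corrected energy of a molecule is its electronic energy together with what its harmonic vibrations hold at absolute zero. The isopropoxy member's reaction energy in electronic energy amounts to -15.8 kcal/mol, the isopropyl member's to -7.2 kcal/mol; the difference comes to 8.6 kcal/mol, and the lower value belongs to the isopropoxy member. For the reaction energy in the zero-point-corrected energy the calculation returns -15.7 kcal/mol for the isopropoxy member and -7.3 kcal/mol for the isopropyl member: the isopropoxy member is lower in reaction energy by 8.4 kcal/mol. The difference, the isopropyl member's reaction energy less the isopropoxy member's, is itself a reaction energy: that of a formal exchange, the isopropyl member's reaction run forwards and the isopropoxy member's run backwards. The step from electronic energy to the zero-point-corrected energy changes the reaction energy of the isopropoxy member by +0.1 kcal/mol and that of the isopropyl member by -0.1 kcal/mol: the difference goes from +8.6 kcal/mol to +8.4 kcal/mol, a change of 0.2 kcal/mol. For this class the count runs over 35 pairs, which draw on 31 reactions: by size, reaction energies shift by 0.1 kcal/mol in the median and differences change by 0.2 kcal/mol; eight in ten differences change by no more than 0.3 kcal/mol; 26 pairs can be ranked in electronic energy, and in the zero-point-corrected energy the ranking is unchanged in 26, reversed in none and lost, as too close, in none; this pair was itself counted. Looking ahead to the next pair of this class, take the difference in the zero-point-corrected energy to be its value in electronic energy: within 0.3 kcal/mol of that value eight times out of ten; the ranking is kept in 26 of 26 ranked pairs; here the difference is no steadier than a single reaction energy, whose median shift is 0.1 kcal/mol against 0.2 kcal/mol; the 0.3 kcal/mol reflects how the differences scatter, not how accurate the harmonic treatment is. The rule, applied to this pair, misses by 0.2 kcal/mol, within the 0.3 kcal/mol allowed; the ranking is the same both times: the isopropoxy member lies lower in electronic energy and in the zero-point-corrected energy.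

How often such an estimate holds was counted on some computed cases of the class; for further cases it may hold less often.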